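Let us put the reactant on the board, `C[C:8](=[CH2:6])[NH:9][CH:1](O)[NH:4]C`, and read what sits where. C1 is a carbon with four different neighbours: a hydroxy group, a hydrogen, the methylamino nitrogen N4 and the nitrogen N9. N9 in turn is bonded to C8, which carries a methyl group and the double bond to the methylene end C6. Now the product, `C/[C:8]([CH2:6][NH:4]C)=[NH+:9]/[CH-:1]O`. N4 with its methyl group has moved: the bond N4-C6 forms and the bond C1-N4 breaks. As drawn, C8-C6 drops to a single bond, N9 is double-bonded to C8 with a formal positive charge, and C1 keeps its hydroxy group and carries a formal negative charge. Counting C1, N4, C6, C8 and N9, the reacting atoms make a ring of five in the transition state.

What would one say from these drawings alone? The forecaster reasoned that a product with separated charges would cost a great deal of energy, so that the transition state should lie close to the product end. It argued that N4 would have to loosen its hold on C1 in order to swing across to C6, so the breaking bond should change earlier than the forming one. From that sequence it expected two distinguishable phases along the path, one of bond stretching with charge separation and one of closure onto the methylene end. The forecaster thought the electronic match was poor, and it expected the barrier to reflect that.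

Now we walk along the path, and we need our conventions: energies are given in electronic energy at B3LYP-D3(BJ)/def2-SVP in the gas phase, unless something else is named, and a barrier is counted from the minimum at the reactant end of the path. As for how the bonds are scored, the bond orders are of Wiberg's kind, in the IAO basis.

We look at the start of the stretch and ask where N4 stands relative to its two carbons. The calculation gives that at 1% of the stretch of the path in which the bonds change the electronic energy at B3LYP-D3(BJ)/def2-SVP in the gas phase is 44.3 kcal/mol above the minimum at the reactant end of the path, with N4-C6 at 2.18 Å (bond order 0.10), C1-N4 at 1.46 Å (0.98).

Then we ask how high the top is. At the summit the calculation gives a barrier of 77.0 kcal/mol in electronic energy above the minimum at the reactant end of the path at B3LYP-D3(BJ)/def2-SVP in the gas phase. On the same geometries the second treatment gives a barrier of 77.8 kcal/mol in electronic energy above the minimum at the reactant end of the path at ωB97M-V/def2-TZVP//B3LYP-D3(BJ)/def2-SVP in the gas phase. On the height: the blind forecast of 55.0 kcal/mol for the barrier in electronic energy above the minimum at the reactant end of the path at B3LYP-D3(BJ)/def2-SVP in the gas phase came out 22.0 kcal/mol too low.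

Where does that summit lie among the bond changes? By the calculation, the transition state comes at 50% of the stretch of the path in which the bonds change. On its position: the blind forecast that the transition state would be late holds: judged by how far the bond changes have come, the transition state is late.

Which of the two bonds to N4 is the one that moves on ahead? For the forming bond, N4-C6 is half changed at 32% of the stretch of the path in which the bonds change. For the breaking bond, C1-N4 is half changed at 57% of that stretch. On the sequence: the blind forecast that C1-N4 would change before N4-C6 along the path does not hold: along the path C1-N4 lags behind N4-C6. On the shape of the path: the forecast that the path would run in two stages does not hold: along the path the bonds change in one stage.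

What remains is the far end of the stretch, where we look once again at N4 and its two carbons. There the calculation gives that at 97% of the stretch of the path in which the bonds change the electronic energy at B3LYP-D3(BJ)/def2-SVP in the gas phase is 67.7 kcal/mol above the minimum at the reactant end of the path, with N4-C6 at 1.46 Å (bond order 0.99), C1-N4 at 2.30 Å (0.13).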